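Begin with the ring of five atoms in which the bonds change, and find its members in the reaction as drawn: `CC(C)(C)[N+:4](=[CH2:9])[O-:3].OC[C:6]#[CH:5]>>CC(C)(C)[N:4]1[CH2:9][C:6](CO)=[CH:5][O:3]1`. As drawn, from left to right, this step is a 1,3-dipolar cycloaddition of a nitrone to an alkyne. Which atoms does the nitrone `[CH2:9]=[N+:4]([O-:3])C(C)(C)C` bring? It brings three of them: O3, N4 and C9. N4 carries a formal positive charge and O3 a formal negative one, and C9-N4 is drawn as a double bond. The tert-butyl group stands on N4, and C9 is a methylene end. And the alkyne `[CH:5]#[C:6]CO`? It brings the other two, C5 and C6, joined by a triple bond. C5 is the terminal carbon with its hydrogen, and C6 bears the hydroxymethyl group. On the right stands one molecule, `CC(C)(C)[N:4]1[CH2:9][C:6](CO)=[CH:5][O:3]1`, a five-membered ring with no formal charges. Which bonds are new? C9-C6 forms, and O3-C5 forms: the carbon bearing the hydroxymethyl group is bonded to the methylene end, and the terminal carbon to the oxygen. Which bonds are gone? No bond breaks as drawn. C9-N4 drops to a single bond, and C6-C5, a triple bond on the left, is a double bond on the right.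

Each reaction energy is the difference between the separate, relaxed molecules of the two sides: what the product side has, less what the reactant side has; the level is B3LYP-D3(BJ)/def2-SVP in the gas phase, for geometries and harmonic frequencies too; throughout this class two molecules become one. This step's reaction energy is -51.3 kcal/mol in electronic energy and -47.1 kcal/mol with zero-point energy: a correction of +4.2 kcal/mol. Zero-point energy is what vibrations hold even at absolute zero; two molecules end as one, so free motion has turned into further vibrations, and the product side holds more zero-point energy. Over all 22,029 computed steps in which two molecules become one, whatever their class, none larger than 28 non-hydrogen atoms, +4.5 kcal/mol is the median correction, and from +3.4 kcal/mol to +5.6 kcal/mol lie four in five; without a class to go by, the estimate is the electronic reaction energy plus 4.5 kcal/mol, give or take 1.1 kcal/mol. That count is mostly of cycloadditions, though, and a whole class of any kind can lie outside its margin. Within the class, over 424 counted steps, the correction has its median at +3.9 kcal/mol; +3.3 kcal/mol to +4.3 kcal/mol holds four of five; the step told here stands inside that range. On a further step of the class the estimate of the reaction energy with zero-point energy is its electronic reaction energy plus 3.9 kcal/mol, give or take 0.6 kcal/mol, as far as that range reaches from the median; what the margin covers is the correction's spread, not the error of a reaction energy. Worked on this step, the rule by the count of molecules gives -46.8 kcal/mol; computed: -47.1 kcal/mol; 0.3 kcal/mol apart, inside the count's margin of 1.1 kcal/mol. By the class's rule the estimate is -51.3 kcal/mol plus 3.9 kcal/mol, or -47.4 kcal/mol: a gap of 0.3 kcal/mol to the computed -47.1 kcal/mol, inside that rule's margin of 0.6 kcal/mol; on this step neither rule is the closer.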